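The bonds to make and break come straight off this drawing: `C[CH2:9][CH2:1][C:5](=O)NN>>C[CH:9]=[CH2:1].NN[CH:5]=O`. A class here gathers steps in which the same bonds change; in this step a carbon-hydrogen bond forms, a carbon-carbon bond breaks, a carbon-hydrogen bond breaks and a carbon-carbon single bond becomes a double bond; its fellow members are steps that start from one molecule, from two public data sets, recomputed here. Of a structure only the changing bonds, and which of them have an atom in common, decide on membership; 10 non-hydrogen atoms is the largest member's size.

One bond has to be made, C5-H9, and two have to be broken, C9-H9 and C1-C5, while C1-C9 rises to a double bond. The starting material is butanoyl hydrazide, a single molecule: an unbranched chain of four carbons ending in the carbonyl carbon C5, which carries the oxygen and a nitrogen of the hydrazide tail, a nitrogen-nitrogen unit with a free amino end. C1 is the methylene next to the carbonyl. C9 is the methylene beyond it, and it carries H9, one further hydrogen and the terminal methyl group. C5 and C9 are both attached to C1 and have no bond to each other. At the saddle point C1, C5, H9 and C9 make up a ring of four atoms. Two molecules come out. One is propene, with its new double bond between C1, now a terminal methylene, and C9, which now bears the methyl group and a single hydrogen. The other is formic hydrazide, whose C5 now bears the former H9 in place of the carbon chain.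

Geometries from B3LYP-D3(BJ)/def2-SVP; on them electronic energies in the gas phase, barriers from the minimum at the reactant end of the path. The barrier of this step: 93.5 kcal/mol at B3LYP-D3(BJ)/def2-SVP; 91.8 kcal/mol at ωB97M-V/def2-TZVP; the move, -1.7 kcal/mol. The class's own record, 309 steps computed alike: a median move of +2.7 kcal/mol, eight of ten from +0.1 kcal/mol to +5.4 kcal/mol: this step lies under the lower end of that span. For a next step computed alike expect the barrier at ωB97M-V/def2-TZVP within 2.7 kcal/mol of its barrier at B3LYP-D3(BJ)/def2-SVP plus the class's median: the sum lay that near in eight of ten or more of the steps counted. This step's own barriers, 93.5 kcal/mol at B3LYP-D3(BJ)/def2-SVP and 91.8 kcal/mol at ωB97M-V/def2-TZVP, differ by 1.7 kcal/mol; the class's median added gives a sum of 96.2 kcal/mol, 4.4 kcal/mol away: outside the allowance; for this one step adding the median widens the miss. The 309 steps counted include this step.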